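The question is how high the barrier of this step stands, and how that height depends on the kind of energy and the starting point of the count. In `C[C:9](C)=[CH2:7]`, C9 carries two methyl groups and a double bond to the methylene end C7. In `O=[N+]([O-])c1ccc([C:1](=[O:2])[O:3][OH:8])cc1`, O8 bears H8 and is bonded to O3, O3 sits on the carbonyl carbon C1, and C1 stands on a benzene ring with a nitro group para to it. The step as drawn is `C[C:9](C)=[CH2:7].O=[N+]([O-])c1ccc([C:1](=[O:2])[O:3][OH:8])cc1>>C[C:9]1(C)[CH2:7][O:8]1.O=[N+]([O-])c1ccc([C:1]([OH:2])=[O:3])cc1`. The step drawn here, read from left to right, is an epoxidation of an alkene by a peracid (the Prilezhaev reaction). C7-O8, C9-O8 and H8-O2 form, while O8-H8 and O8-O3 break. C7-C9 drops to a single bond, C1-O2 drops to a single bond, and O3-C1 rises to a double bond.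

From these structures one would expect the two methyl groups on C9 to make the alkene more nucleophilic. The forecaster reasoned that the nitro group should weaken the oxygen-oxygen bond and make O8 a better electrophile. The forecaster judged that both effects should put the barrier below that of an unactivated alkene with a plain peracid. The forecaster reasoned that the step should be exothermic because two carbon-oxygen single bonds and a full carbonyl would replace a weak oxygen-oxygen single bond and a carbon-carbon pi bond, but was mistaken to count the carbonyl as a gain, since the peracid already has one.

The setting, unless another is named: electronic energy, ωB97M-V/def2-TZVP//B3LYP-D3(BJ)/def2-SVP, the gas phase, with a barrier measured from the separated molecules. The calculation finds an 18.2 kcal/mol barrier above the separated molecules, in electronic energy at ωB97M-V/def2-TZVP//B3LYP-D3(BJ)/def2-SVP in the gas phase. On the height of this saddle point, the blind forecast of 13.0 kcal/mol for the barrier in electronic energy above the separated molecules at ωB97M-V/def2-TZVP//B3LYP-D3(BJ)/def2-SVP in the gas phase proved 5.2 kcal/mol too low.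

The first correction yields an 18.1 kcal/mol barrier above the separated molecules, in electronic energy with zero-point energy at ωB97M-V/def2-TZVP//B3LYP-D3(BJ)/def2-SVP in the gas phase. The next one brings an 18.2 kcal/mol barrier above the separated molecules, in enthalpy at ωB97M-V/def2-TZVP//B3LYP-D3(BJ)/def2-SVP in the gas phase. The free energy of activation is the free-energy difference between the transition state and its starting point. For this step it comes out as a 28.7 kcal/mol barrier above the separated molecules, in free energy (harmonic, 1 atm) at ωB97M-V/def2-TZVP//B3LYP-D3(BJ)/def2-SVP in the gas phase. The treatment of low modes then brings a 30.2 kcal/mol barrier above the separated molecules, in free energy (low modes after Grimme, 1 atm) at ωB97M-V/def2-TZVP//B3LYP-D3(BJ)/def2-SVP in the gas phase. The standard state turns this into a 28.3 kcal/mol barrier above the separated molecules, in free energy (low modes after Grimme, 1 M) at ωB97M-V/def2-TZVP//B3LYP-D3(BJ)/def2-SVP in the gas phase. The harmonic treatment with that standard state has a 26.8 kcal/mol barrier above the separated molecules, in free energy (harmonic, 1 M) at ωB97M-V/def2-TZVP//B3LYP-D3(BJ)/def2-SVP in the gas phase.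

The other starting point is the minimum at the reactant end of the path. From this second zero the climb comes out as a 23.3 kcal/mol barrier above the complex of the two partners, in electronic energy at ωB97M-V/def2-TZVP//B3LYP-D3(BJ)/def2-SVP in the gas phase. Its counterpart is a 24.2 kcal/mol barrier above the complex of the two partners, in free energy (harmonic, 1 atm) at ωB97M-V/def2-TZVP//B3LYP-D3(BJ)/def2-SVP in the gas phase. For the distance between the two zeros, counted from the complex of the two partners the barrier in electronic energy at B3LYP-D3(BJ)/def2-SVP in the gas phase is 7.2 kcal/mol higher than counted from the separated molecules. The depth of the complex is no sharp number here: in a double-zeta basis close partners borrow each other's basis functions, and that lowers both the complex and the transition state by a few kcal/mol against the separated molecules.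

The step leads to the epoxide `CC1(C)CO1` and the acid `O=C(O)c1ccc([N+](=O)[O-])cc1`. The two sides show a reaction energy that comes to -52.5 kcal/mol between the separate, relaxed molecules of the two sides, in electronic energy at ωB97M-V/def2-TZVP//B3LYP-D3(BJ)/def2-SVP in the gas phase. The blind forecast of -50.0 kcal/mol for the reaction energy in electronic energy between the separate, relaxed molecules of the two sides at ωB97M-V/def2-TZVP//B3LYP-D3(BJ)/def2-SVP in the gas phase proved 2.5 kcal/mol too high. The path has a reaction energy that comes to -58.4 kcal/mol between the minima at the two ends of the path, in electronic energy at ωB97M-V/def2-TZVP//B3LYP-D3(BJ)/def2-SVP in the gas phase. The same path also has a reaction energy that comes to -58.8 kcal/mol between the minima at the two ends of the path, in electronic energy at B3LYP-D3(BJ)/def2-SVP in the gas phase.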